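`Fc1ccccc1[C:3]#[N+:7][S-:5].C[C:1]#[C:2]Br>>C[c:1]1[c:3](-c2ccccc2F)[n:7][s:5][c:2]1Br`

`O=[N+]([O-])c1cccc([C:3]#[N+:7][S-:5])c1.C[C:1]#[C:2]Br>>C[c:1]1[c:3](-c2cccc([N+](=O)[O-])c2)[n:7][s:5][c:2]1Br`

The pair shown is made of two reactions of a single class: from left to right as drawn, a 1,3-dipolar cycloaddition of a nitrile sulfide to an alkyne each time.

The 2-fluorophenyl member and the 3-nitrophenyl member take the same alkyne: C1 carries a methyl group, C2 carries a bromine, and a triple bond joins the two carbons. On the left-hand side of each reaction, that alkyne stands beside a nitrile sulfide, a chain of C3, N7 and S5 with a triple bond C3-N7, a formal plus charge on N7 and a formal minus charge on S5. On the right-hand side of each stands one neutral molecule, built around a five-membered ring of three carbons, one nitrogen and one sulfur.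

Two bonds are new on that side, in both members: C3-C1 forms and S5-C2 forms. These close the ring. C3-N7 and C1-C2, triple bonds on the left-hand side, stand on the right-hand side as ring bonds. No connection between two atoms is gone; the formal charges on N7 and S5 are.

The one thing changed is the aryl group on C3. In the 2-fluorophenyl member it is a benzene ring with a fluorine on the ring carbon directly next to the carbon bonded to C3. In the 3-nitrophenyl member it is a benzene ring with a nitro group, and one ring carbon stands between the nitro-bearing carbon and the carbon bonded to C3. On both sides of each reaction that aryl group sits on C3, an atom whose bonds change.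

At neither level is a structure relaxed again: reactants and products stand as optimised at B3LYP-D3(BJ)/def2-SVP; lower means more negative or less positive, and a lower member is named only where the two differ by more than 1.0 kcal/mol; only the level changes; the reaction energies stay electronic and in the gas phase; both reaction energies are defined alike: the difference between the separate, relaxed molecules of the two sides, with the left-hand side subtracted.

The 2-fluorophenyl member's reaction energy at B3LYP/def2-SVP amounts to -70.7 kcal/mol, the 3-nitrophenyl member's to -72.2 kcal/mol: the 3-nitrophenyl member is lower in reaction energy by 1.5 kcal/mol.

At B3LYP-D3(BJ)/def2-SVP, -80.7 kcal/mol is computed as the reaction energy of the 2-fluorophenyl member, -82.4 kcal/mol as that of the 3-nitrophenyl member: a difference of 1.7 kcal/mol, and the 3-nitrophenyl member lies lower.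

The difference, the 3-nitrophenyl member's reaction energy less the 2-fluorophenyl member's, is what a formal exchange would cost or give: the 3-nitrophenyl member's reaction forwards together with the 2-fluorophenyl member's backwards.

The 2-fluorophenyl member's reaction energy shifts by -10.0 kcal/mol between B3LYP/def2-SVP and B3LYP-D3(BJ)/def2-SVP; the 3-nitrophenyl member's shifts by -10.2 kcal/mol; the difference between the two changes by 0.2 kcal/mol, from -1.5 kcal/mol to -1.7 kcal/mol.

In this class, where 363 pairs of 281 reactions are counted, a pair's difference changes by a median of 0.3 kcal/mol, against 8.2 kcal/mol for a reaction energy alone, both as sizes; in eight pairs out of ten the change is 0.9 kcal/mol or less; 216 pairs can be ranked at B3LYP/def2-SVP, and at B3LYP-D3(BJ)/def2-SVP the ranking is unchanged in 176, reversed in none and lost, as too close, in 40; that count includes this pair.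

Given a further pair from this class, the difference at B3LYP-D3(BJ)/def2-SVP can be put equal to the one at B3LYP/def2-SVP, a rule that is off by 0.9 kcal/mol or less eight times out of ten; the lower member stays the lower in 176 of 216 pairs that can be ranked; one reaction energy alone shifts by 8.2 kcal/mol in the median, at least double the 0.3 kcal/mol of a difference; what is measured is the change of level, not the error of either level.

The rule, applied to this pair, misses by 0.2 kcal/mol, within the 0.9 kcal/mol allowed; the 3-nitrophenyl member stays the lower member, at B3LYP/def2-SVP and at B3LYP-D3(BJ)/def2-SVP.

How often such an estimate holds was counted on some computed cases of the class; for further cases it may hold less often.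

With the geometries unchanged, a better level, ωB97M-V/def2-TZVP, gives reaction energies of -88.7 kcal/mol for the 2-fluorophenyl member and -90.2 kcal/mol for the 3-nitrophenyl member.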